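In `Fc1cc(F)cc([C:1]2=[CH:5][CH2:6][CH:8]=[CH:9][CH2:7]2)c1>>Fc1cc(F)cc(-[c:1]2[cH:5][cH:6][cH:8][cH:9][cH:7]2)c1.[H][H]`, H6 sits on C6 and H7 on C7, the two methylene carbons of the six-membered ring. The difluorophenyl group stands on C1, which is bonded to C7 and double-bonded to C5. The second double bond of the ring joins C8 and C9. The step drawn here, read from left to right, is a loss of dihydrogen from a cyclohexa-1,4-diene to an arene. The C6-H6 and C7-H7 bonds break and the H6-H7 bond forms, while C6-C5, C6-C8, C1-C7 and C7-C9 gain double-bond character.

From the structures one would expect both hydrogens to leave together through a single cyclic transition state. The forecaster reasoned that this transition state would be tight. Both carbon-hydrogen bonds would have to stretch, and H6 and H7 would have to come within bonding distance. The stabilisation of the new ring was expected to be only partly developed at that point. The forecaster thought the fluorine atoms too remote to change the electron demand at C7 or C6 much. The substituent was thought to leave both barrier and reaction energy close to those of the bare ring. The forecaster reasoned that the new ring would offset two broken carbon-hydrogen bonds against one new hydrogen-hydrogen bond, and it expected a near balance, slightly uphill.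

Unless something else is named, an energy here is an electronic energy at ωB97M-V/def2-TZVP on geometries from B3LYP-D3(BJ)/def2-SVP in the gas phase, and a barrier is counted from the reactant at its lowest located minimum. The climb to the saddle point comes out as a barrier of 49.6 kcal/mol in electronic energy above the reactant at its lowest located minimum at ωB97M-V/def2-TZVP//B3LYP-D3(BJ)/def2-SVP in the gas phase. As to this height, the blind forecast of 47.0 kcal/mol for the barrier in electronic energy above the reactant at its lowest located minimum at ωB97M-V/def2-TZVP//B3LYP-D3(BJ)/def2-SVP in the gas phase came out 2.6 kcal/mol too low.

Zero-point energy is the vibrational energy that a molecule retains even in its lowest vibrational state. With this term included, the step shows a barrier of 44.9 kcal/mol in electronic energy with zero-point energy above the reactant at its lowest located minimum at ωB97M-V/def2-TZVP//B3LYP-D3(BJ)/def2-SVP in the gas phase. The next kind of energy is enthalpy, with a barrier of 44.4 kcal/mol in enthalpy above the reactant at its lowest located minimum at ωB97M-V/def2-TZVP//B3LYP-D3(BJ)/def2-SVP in the gas phase. Free energy comes next, first with all modes treated as harmonic. Here the step stands at a barrier of 45.7 kcal/mol in free energy (harmonic, 1 atm) above the reactant at its lowest located minimum at ωB97M-V/def2-TZVP//B3LYP-D3(BJ)/def2-SVP in the gas phase. Another treatment of the low modes gives a barrier of 45.5 kcal/mol in free energy (low modes after Grimme, 1 atm) above the reactant at its lowest located minimum at ωB97M-V/def2-TZVP//B3LYP-D3(BJ)/def2-SVP in the gas phase. For the other standard state, the two treatments give a barrier of 45.7 kcal/mol in free energy (harmonic, 1 M) above the reactant at its lowest located minimum at ωB97M-V/def2-TZVP//B3LYP-D3(BJ)/def2-SVP in the gas phase and a barrier of 45.5 kcal/mol in free energy (low modes after Grimme, 1 M) above the reactant at its lowest located minimum at ωB97M-V/def2-TZVP//B3LYP-D3(BJ)/def2-SVP in the gas phase. Counted as shifts, going from electronic energy to electronic energy with zero-point energy at B3LYP-D3(BJ)/def2-SVP in the gas phase lowers the barrier, counted from the reactant at its lowest located minimum, by 4.6 kcal/mol, and going from electronic energy to enthalpy at B3LYP-D3(BJ)/def2-SVP in the gas phase lowers the barrier, counted from the reactant at its lowest located minimum, by 5.1 kcal/mol. In the same way, going from electronic energy to free energy (harmonic, 1 atm) at B3LYP-D3(BJ)/def2-SVP in the gas phase lowers the barrier, counted from the reactant at its lowest located minimum, by 3.9 kcal/mol, and going from electronic energy to free energy (low modes after Grimme, 1 atm) at B3LYP-D3(BJ)/def2-SVP in the gas phase lowers the barrier, counted from the reactant at its lowest located minimum, by 4.0 kcal/mol.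

The geometries now stay fixed while the electronic method changes. On the geometries optimised at B3LYP-D3(BJ)/def2-SVP, the saddle point's and those of the minima on both sides, the barrier in electronic energy above the reactant at its lowest located minimum in the gas phase comes to 46.3 kcal/mol at B3LYP-D3(BJ)/def2-SVP, 48.8 kcal/mol at B3LYP-D3(BJ)/6-31G(d), 50.4 kcal/mol at M06-2X/def2-TZVP, 51.2 kcal/mol at ωB97X-D/def2-SVP and 49.6 kcal/mol at ωB97M-V/def2-TZVP. Set against the first of these values, in electronic energy in the gas phase, the change from B3LYP-D3(BJ)/def2-SVP to B3LYP-D3(BJ)/6-31G(d)//B3LYP-D3(BJ)/def2-SVP raises the barrier, counted from the reactant at its lowest located minimum, by 2.5 kcal/mol, and in electronic energy in the gas phase, the change from B3LYP-D3(BJ)/def2-SVP to M06-2X/def2-TZVP//B3LYP-D3(BJ)/def2-SVP raises the barrier, counted from the reactant at its lowest located minimum, by 4.0 kcal/mol. Likewise, in electronic energy in the gas phase, the change from B3LYP-D3(BJ)/def2-SVP to ωB97X-D/def2-SVP//B3LYP-D3(BJ)/def2-SVP raises the barrier, counted from the reactant at its lowest located minimum, by 4.8 kcal/mol.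

The step ends in `Fc1cc(F)cc(-c2ccccc2)c1` and `[H][H]`. The path closes with a -0.3 kcal/mol reaction energy in electronic energy between the minima at the two ends of the path at ωB97M-V/def2-TZVP//B3LYP-D3(BJ)/def2-SVP in the gas phase. The geometry optimisation itself gives a -2.6 kcal/mol reaction energy in electronic energy between the minima at the two ends of the path at B3LYP-D3(BJ)/def2-SVP in the gas phase. A further figure for the same step is a 0.8 kcal/mol reaction energy in electronic energy between the separate, relaxed molecules of the two sides at ωB97M-V/def2-TZVP//B3LYP-D3(BJ)/def2-SVP in the gas phase. The blind forecast of 2.0 kcal/mol for the reaction energy in electronic energy between the separate, relaxed molecules of the two sides at ωB97M-V/def2-TZVP//B3LYP-D3(BJ)/def2-SVP in the gas phase came out 1.2 kcal/mol too high, which counts as a hit.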